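`C[CH:5]=[CH2:7].NC[CH2:1][NH2:2]`

C5-H1 and C7-H2 have to be made, and C1-H1 and N2-H2 have to be broken, in `C[CH:5]=[CH2:7].NC[CH2:1][NH2:2]>>C[CH2:5][CH3:7].[H]/[N:2]=[CH:1]/CN`. Sorted by what happens to the bonds, this step stands with steps that start from two molecules, from a public data set, recomputed at one level, in which likewise two carbon-hydrogen bonds form, a carbon-hydrogen bond breaks, a hydrogen-nitrogen bond breaks, a carbon-nitrogen single bond becomes a double bond and a carbon-carbon double bond becomes a single bond. In the steps of one class the same bonds change and the same ones share an atom; the members have at most 10 non-hydrogen atoms.

What are the two molecules? The first is propene. C5 carries a methyl group and one hydrogen, C7 is a methylene end with two hydrogens, and a double bond joins the two. The second is ethylenediamine, a two-carbon chain with an amino group on each carbon. C1 carries H1, one further hydrogen, N2 and an aminomethyl group. N2 is the nitrogen of one amino group and carries H2 and one further hydrogen.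

Where does each hydrogen end up? H1 is lost from C1 and forms a new bond to C5. H2 is lost from N2 and forms a new bond to C7. C5-C7 drops to a single bond, and C1-N2 rises to a double bond. At the saddle point the reacting atoms C5, H1, C1, N2, H2 and C7 form a ring of six atoms.

What is new in the products? One is propane, in which C7 is now a methyl group. The other is an imine, in which C1 bears the aminomethyl group and one hydrogen, and N2 bears one hydrogen.

In this class two molecules meet at the saddle point; its barriers here are measured from the separated molecules, at B3LYP-D3(BJ)/def2-SVP, gas phase, on that level's own geometries and harmonic frequencies. To the electronic barrier is added the change in zero-point energy, the energy that a molecule's vibrations keep even at absolute zero. This step has an electronic barrier of 33.5 kcal/mol; with zero-point energy it stands at 30.0 kcal/mol: a correction of -3.5 kcal/mol. -3.2 kcal/mol is the median correction over 51 of the class's steps, and -3.7 kcal/mol to -2.8 kcal/mol holds four in five of them; the step told here lies inside that range. The rule to carry over: electronic barrier less 3.2 kcal/mol gives the barrier with zero-point energy, within 0.5 kcal/mol for at least four in five counted steps. What the median correction gives here, 30.3 kcal/mol, misses the computed 30.0 kcal/mol by 0.3 kcal/mol: inside the margin. For steps of this kind the more reliable ωB97M-V/def2-TZVP puts the electronic barrier about 11 kcal/mol higher than B3LYP-D3(BJ)/def2-SVP does, which would make it about 44 kcal/mol for this step.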